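The methoxymethyl member is drawn as `COC[C@@H:8](C)[OH:4].C1C[C:2](=[O:5])C1>>COC[C:8](C)=[O:4].C1C[CH:2]([OH:5])C1`, and the 3-furyl member as `C[C@H:8](c1ccoc1)[OH:4].C1C[C:2](=[O:5])C1>>C[C:8](c1ccoc1)=[O:4].C1C[CH:2]([OH:5])C1`.

Read from left to right, both reactions drawn here are of one class: each is an uncatalysed transfer of two hydrogens from an alcohol to a carbonyl group.

The two structures differ in one group, which stands directly on C8, an atom that loses a bond in the reaction. In the methoxymethyl member this group is a methylene joined through an ether oxygen to a methyl group. In the 3-furyl member it is a furan ring, five atoms of which four are carbon and one is oxygen, attached through a carbon that is not bonded to the ring oxygen. In both alcohols C8 also carries a methyl group, H8 and the hydroxyl group O4-H4. The partner in both members is cyclobutanone, a ring of four carbon atoms. Its carbonyl group is C2 double-bonded to O5. In both reactions H8-C2 forms, H4-O5 forms, H8-C8 breaks and O4-H4 breaks. C8-O4 rises to a double bond and C2-O5 drops to a single bond. The products are cyclobutanol in both members, with methoxyacetone in the methoxymethyl member and the methyl ketone bearing the 3-furyl group in the 3-furyl member.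

Both members' barriers are counted from the separated molecules; a gap is called only where it is larger than 1.0 kcal/mol; all barriers here are electronic energies from one level, B3LYP-D3(BJ)/def2-SVP; the geometries come from the gas phase for both media.

In the gas phase one finds a barrier of 20.7 kcal/mol for the methoxymethyl member and of 17.7 kcal/mol for the 3-furyl member: the two lie 3.0 kcal/mol apart, and the 3-furyl member has the lower barrier.

In a conductor-like polarizable continuum model of acetonitrile the calculation gives 22.6 kcal/mol for the methoxymethyl member and 19.9 kcal/mol for the 3-furyl member: the two lie 2.7 kcal/mol apart, and the 3-furyl member has the lower barrier.

Set against the gas phase, the conductor-like model of acetonitrile moves the methoxymethyl member's barrier by +1.9 kcal/mol and the 3-furyl member's by +2.2 kcal/mol; the 3-furyl member's barrier less the methoxymethyl member's makes a gap of -3.0 kcal/mol before the change and of -2.7 kcal/mol after, a move of 0.3 kcal/mol.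

Across 250 counted pairs of 226 reactions in this class, a barrier's move has a median size of 2.4 kcal/mol, a gap's move one of 0.4 kcal/mol, and eight of ten gaps move by no more than 0.9 kcal/mol; among the 136 pairs with a called gap in the gas phase the order is the same in the conductor-like model of acetonitrile for 111, the other way round for none and too close to call for 25; this pair is one of those counted.

As for a further pair of this class, take the gap in the gas phase as the estimate of the gap in the conductor-like model of acetonitrile, usually to within 0.9 kcal/mol; against a gap's 0.4 kcal/mol, a barrier's own median move is 2.4 kcal/mol: twice as much or more; none of these numbers says how accurate the continuum model is.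

For this pair the gap's move is 0.3 kcal/mol: within the 0.9 kcal/mol of eight in ten; the pair's order holds: the 3-furyl member has the lower barrier in the gas phase and in the conductor-like model of acetonitrile.

How often such an estimate holds was counted on some computed cases of the class; for further cases it may hold less often.

The gas-phase barriers are better taken from ωB97M-V/def2-TZVP, which on the same geometries gives 29.7 kcal/mol for the methoxymethyl member and 26.9 kcal/mol for the 3-furyl member.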